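How high is the climb from these two molecules to the ring they make? Here is the step as drawn: `c1ccc([C:5]#[N+:1][S-:6])cc1.C1CC1[C:7]#[CH:3]>>c1ccc(-[c:5]2[n:1][s:6][c:7](C3CC3)[cH:3]2)cc1`. The step drawn here, read from left to right, is a 1,3-dipolar cycloaddition of a nitrile sulfide to an alkyne. I sort the molecules: partner A is `[S-:6][N+:1]#[C:5]c1ccccc1`, which bears N1, C5 and S6, and partner B is `[CH:3]#[C:7]C1CC1`, which bears C3 and C7.

I start with partner A. A phenyl ring sits on C5. C5 is triple-bonded to N1, and N1 carries S6. N1 bears a formal plus charge, and S6 bears a formal minus charge. Now partner B. C7 carries a cyclopropyl ring, and C3 carries only a hydrogen.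

Two bonds have to form: C5-C3 and S6-C7. C5-C3 joins the carbon with the phenyl ring to the carbon with the hydrogen. S6-C7 joins the sulfur to the carbon with the cyclopropyl ring. The product holds a five-membered ring. C5-N1 and C3-C7 are drawn triple on the left, and both lie in that ring on the right.

I line up my questions. How long are the new bonds at the transition state? How far has each one come? What does each partner pay to get there?

I go to the transition state. The optimised structure has 2.24 Å for C5-C3 and 2.86 Å for S6-C7 at the transition state. Against that I set C5-C3 at 1.44 Å at the product end of the path and S6-C7 at 1.74 Å.

I want bond orders next. Charges are IAO charges and bond orders are Wiberg bond orders in the IAO basis, at B3LYP-D3(BJ)/def2-SVP. The two new bonds show C5-C3 with a bond order of 0.25 at the transition state and S6-C7 with a bond order of 0.19. The two drawn triple bonds show C5-N1 with a bond order of 2.15 and C3-C7 with a bond order of 2.59. On average the two forming bonds stand at 18% of their change in bond order.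

Where on the path does this point lie? The transition state is early. Along the path the bonds change in one stage.

Which pair of frontier orbitals lies closer in energy? The gap from the HOMO of partner B to the LUMO of partner A at B3LYP-D3(BJ)/def2-SVP, 4.9 eV, is smaller than the gap from the HOMO of partner A to the LUMO of partner B at B3LYP-D3(BJ)/def2-SVP, 6.6 eV.

Now I return to my opening question. What follows is electronic energy at ωB97X-D/def2-TZVP on geometries from B3LYP-D3(BJ)/def2-SVP in the gas phase, with each barrier counted from the separated molecules, wherever nothing else is named. The calculation gives a barrier of 13.7 kcal/mol in electronic energy above the separated molecules at ωB97X-D/def2-TZVP//B3LYP-D3(BJ)/def2-SVP in the gas phase.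

What does each partner pay to take up its shape? The 13.3 kcal/mol of electronic energy to distort partner A, the 6.9 kcal/mol of electronic energy to distort partner B and the electronic interaction energy of -12.8 kcal/mol between them add up to the barrier of 7.4 kcal/mol in electronic energy above the separated molecules at B3LYP-D3(BJ)/def2-SVP in the gas phase.

Where does the step end? It closes with a reaction energy of -84.0 kcal/mol in electronic energy between the separate, relaxed molecules of the two sides at ωB97X-D/def2-TZVP//B3LYP-D3(BJ)/def2-SVP in the gas phase.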